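`C[C:9]([CH:2]=[CH2:3])=[CH2:7].CN(C)C(=O)[CH:6]=[CH2:8]`

One group is swapped on the alkene partner: C6 of `[CH2:8]=[CH:6]C(=O)N(C)C` carries a dimethylcarbamoyl group, and C6 of `C=C[N+](=O)[O-]` carries a nitro group. Everything else stays put, and the diene `[CH2:3]=[CH:2][C:9](=[CH2:7])C` is the same in both reactions.

The swap sits right on a reacting atom. C6 gains a bond to C7 of the diene, C8 next door gains one to C3, and the product is a six-membered ring with the group still on C6. In the same step C2-C9 rises to a double bond, while C3-C2, C9-C7 and C8-C6 each drop to a single bond. Anyone who makes such rings has three plain things to ask. What does the swap do to the barrier? At the transition state, where do the two new bonds stand, starting with C7-C6 at the carbon that carries the group and then C3-C8 at the carbon beside it? And where does each reaction end?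

Take the barrier. For this comparison, energies are given in electronic energy at ωB97M-V/def2-TZVP//B3LYP-D3(BJ)/def2-SVP in the gas phase, unless something else is named, and a barrier is counted from the separated molecules. Going from the dimethylcarbamoyl member to the nitro member lowers the barrier in electronic energy above the separated molecules at ωB97M-V/def2-TZVP//B3LYP-D3(BJ)/def2-SVP in the gas phase by 1.5 kcal/mol, from 16.6 kcal/mol to 15.1 kcal/mol.

Now each transition state, with the reacting atoms in a ring of six, endo in both members. Two carbon-carbon bonds are being made there, and the plainest thing to do is look at the two distances: C7-C6 at the transition state of the dimethylcarbamoyl member, 2.44 Å, is longer than C3-C8, 2.08 Å. On the other side of the swap, C7-C6 at the transition state of the nitro member, 2.44 Å, is longer than C3-C8, 2.12 Å.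

Distance is one measure and bond order is another: here bond orders are Wiberg bond orders in the IAO basis, at B3LYP-D3(BJ)/def2-SVP. Which of the two new bonds has come further in each member? At the transition state of the dimethylcarbamoyl member, C7-C6 is less advanced than C3-C8, and at the transition state of the nitro member, C7-C6 is less advanced than C3-C8. Set side by side, the two members are about the same in the C7-C6 distance, the mean share of their change in bond order that the two forming bonds have made and the synchronicity, all at the transition state. For the bond at C8, the neighbour of C6, C3-C8 at the transition state of the dimethylcarbamoyl member, 2.08 Å, is shorter than that bond at the transition state of the nitro member, 2.12 Å.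

Where on the path do the two saddle points stand? The transition state is early in both members.

And where does the step end, once the ring is closed and C2-C9 is a double bond? The reaction energy in electronic energy between the separate, relaxed molecules of the two sides at ωB97M-V/def2-TZVP//B3LYP-D3(BJ)/def2-SVP in the gas phase for the dimethylcarbamoyl member, -47.9 kcal/mol, is higher than that for the nitro member, -51.3 kcal/mol.

A second look at the barrier closes the comparison: the barrier in electronic energy above the separated molecules at B3LYP-D3(BJ)/def2-SVP in the gas phase for the dimethylcarbamoyl member, 9.3 kcal/mol, is higher than that for the nitro member, 7.2 kcal/mol.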